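`CO[C:1]1=[C:2](C)[C@H:9]2[C:11](=O)[O:8][C@@H:5]1[CH:4]=[C:10]2C(F)(F)F`

A: Take the bridgeheads. C5 carries the lactone oxygen O8 and is joined to C1, which bears the methoxy group. C9 carries the carbonyl carbon C11 and is joined to C10, which bears the trifluoromethyl group. C2, next to C9, bears a methyl group and is doubly bonded to C1. The step as drawn is `CO[C:1]1=[C:2](C)[C@H:9]2[C:11](=O)[O:8][C@@H:5]1[CH:4]=[C:10]2C(F)(F)F>>O=[C:11]=[O:8].CO[c:1]1[cH:5][cH:4][c:10](C(F)(F)F)[cH:9][c:2]1C`.

B: What does the drawing ask to break?

A: C5-O8 and C9-C11 break. O8 and C11 leave as carbon dioxide, and the six carbons left behind make up a benzene ring. The step drawn here, read from left to right, is a retro-Diels-Alder loss of carbon dioxide from the bicyclic adduct of a 2-pyrone and an alkyne.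

B: What would one expect from the structures alone?

A: The forecaster reasoned that swapping a bridged bicycle for a benzene ring and carbon dioxide should release a great deal of energy, and it reasoned that this should keep the barrier down.

B: And the two breaking bonds?

A: The forecaster judged that C5-O8 would be the weaker bond and should stretch further than C9-C11. It mistakenly held that electron deficiency at C5 would spread over C1 and C2 and should be fed by the methoxy oxygen; conjugation in fact carries the deficiency to C2 and C10, not to C1 or its methoxy group. The forecaster also held that stretching C9-C11 would place deficiency next to the trifluoromethyl group at C10, and judged that unfavourable; this premise is probably mistaken, as that bond's electrons would tend to stay with C9.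

B: One saddle, or an intermediate on the way?

A: The forecaster expected a single transition state and no intermediate, because the partly broken C9-C11 bond should have no resting minimum once the benzene ring began to develop. It also expected the saddle to come early, since so large a driving force should favour that.

B: Then on to the calculation.

A: Energies are given in electronic energy at B3LYP-D3(BJ)/def2-SVP in the gas phase, unless something else is named, and a barrier is counted from the minimum at the reactant end of the path. By bond order is meant the Wiberg bond order in the IAO basis, by charge the IAO charge.

B: Where do C5-O8 and C9-C11 stand on the way up to the saddle?

A: At 26% of the stretch of the path in which the bonds change the electronic energy at B3LYP-D3(BJ)/def2-SVP in the gas phase is 14.8 kcal/mol above the minimum at the reactant end of the path, with C9-C11 at 1.66 Å (bond order 0.76), C5-O8 at 1.84 Å (0.57).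

B: Where does the transition state lie?

A: The transition state comes at 34% of the stretch of the path in which the bonds change. The blind forecast that the transition state would be early holds: the two breaking bonds have made 37% of their change in bond order at the transition state, on average: by that measure (under 40% early, over 60% late) it is early; where it lies on the way, in per cent of the stretch, is another measure.

B: How high is it?

A: The calculation gives a 20.9 kcal/mol barrier in electronic energy above the minimum at the reactant end of the path at ωB97M-V/def2-TZVP//B3LYP-D3(BJ)/def2-SVP in the gas phase. The path itself has a 15.7 kcal/mol barrier in electronic energy above the minimum at the reactant end of the path at B3LYP-D3(BJ)/def2-SVP in the gas phase. The blind forecast of 26.0 kcal/mol for the barrier in electronic energy above the minimum at the reactant end of the path at B3LYP-D3(BJ)/def2-SVP in the gas phase was 10.3 kcal/mol too high.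

B: Do the two bonds change together or one after the other?

A: The blind forecast that C5-O8 would change before C9-C11 along the path holds: along the path C9-C11 lags behind C5-O8. C5-O8 is half changed at 34% of the stretch of the path in which the bonds change, and C9-C11 is half changed at 52% of that stretch.

B: And the shape of the path?

A: The blind forecast that the path would run in one stage holds: the path runs in one stage.

B: Where do C5-O8 and C9-C11 stand on the far side of the saddle?

A: At 73% of the stretch of the path in which the bonds change the electronic energy at B3LYP-D3(BJ)/def2-SVP in the gas phase is 5.8 kcal/mol below the minimum at the reactant end of the path, with C9-C11 at 2.09 Å (bond order 0.23), C5-O8 at 2.22 Å (0.07). At 73% of that stretch the path is not yet at its end: the energy there lies 50.4 kcal/mol above the minimum at the product end of the path. The step has a reaction energy of -56.2 kcal/mol in electronic energy between the minima at the two ends of the path at B3LYP-D3(BJ)/def2-SVP in the gas phase.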